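On seeing the structures, the forecaster thought that a plain saturated carbon would have to be handed from one carbon to another with nothing to help it. The reactants are `C[CH2:4][CH2:1][OH:7]` and `CC(C)[CH:6]=[O:9]`; the products are `[O:7]=[CH2:1]` and `CC(C)[CH:6]([OH:9])[CH2:4]C`. Read off the drawings, C1-C4 breaks and C6-C4 forms, while O7-H7 breaks and O9-H7 forms. The reacting atoms form a ring of six atoms at the transition state.

The forecaster reasoned that breaking a strong carbon-carbon bond with poor overlap to the incoming carbon should be very costly. A very high barrier was therefore expected. The forecaster judged the hydrogen transfer to be the easy part of the step. It reasoned that H7 should be largely delivered to O9 at the transition state, so that C6 would become electrophilic enough and O7 donating enough. The forecaster thus expected O7-H7 to be clearly stretched and O9-H7 to be close to its final length. From the advanced hydrogen transfer and an energy change thought to be near neutral, the forecaster judged that the transition state would be late.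

What has to be known before any of this can be weighed? Whose numbers they are, and of what kind.

The saddle point and the energies are the RGD1 data set's: electronic energies at B3LYP-D3/TZVP in the gas phase, each side as the set optimised it, each molecule on its own. The set assigned the saddle point to this reaction with a trained classifier and reports no path followed from it at a DFT level. Bond orders (Wiberg, IAO basis) and IAO charges are ours, at B3LYP-D3(BJ)/def2-SVP on the set's geometries.

Where does H7 stand between the two oxygens? On the side of the new bond, the optimised saddle point has an O9-H7 distance of 1.10 Å at the transition state. The forecast of 1.06 Å for O9-H7 is 0.04 Å shorter than the calculated value and counts as a hit. What of the bond that H7 gives up? The same structure shows an O7-H7 distance of 1.31 Å. For this second length, the forecast of 1.45 Å for O7-H7 is 0.14 Å longer than the calculated value and counts as a hit.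

The carbon transfer is the next thing to ask about. At the saddle point the geometry has a C6-C4 distance of 2.25 Å and a C1-C4 distance of 2.14 Å. Lengths alone do not say what share of each change has been made, and for that the bond orders are needed. For the two bonds to hydrogen: O9-H7 has made 61% of its change in bond order, and O7-H7 has made 62% of its change in bond order. For the two bonds to C4: C6-C4 has made 41% of its change in bond order, and C1-C4 has made 56% of its change in bond order. Setting the two forming bonds side by side, at the transition state, O9-H7 is further along than C6-C4. One figure for the whole ring remains: on average the four forming and breaking bonds stand at 55% of their change in bond order at the transition state. On the look of the transition state, the blind forecast that the transition state would be late does not hold: the transition state is central.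

How do the two sides compare in energy? The calculation finds a 6.8 kcal/mol reaction energy. At this level, the reaction lies further uphill than the near-neutral energy change that the forecaster expected. For the way back it has a 58.6 kcal/mol reverse barrier above the separate products. How high, finally, is the climb in the forward direction? The answer is a barrier above the separate reactants that comes to 65.4 kcal/mol. The blind forecast of 85.0 kcal/mol for the barrier lies 19.6 kcal/mol over the calculated value.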